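Which bonds have to be made and broken between the labelled atoms? Read them off the reaction as drawn: `C/[N:6]=[N+:2](\C)[N-:5]C(=O)C(F)(F)F.CCO[C:8]#[CH:1]>>CCO[C:8]1=[CH:1][N:6](C)[N:2](C)[N:5]1C(=O)C(F)(F)F`. The step drawn here, read from left to right, is a 1,3-dipolar cycloaddition of an azimine to an alkyne.

Start with the azimine, `C/[N:6]=[N+:2](\C)[N-:5]C(=O)C(F)(F)F`. What is it? A chain of three nitrogens: N6, N2 and N5. N6 carries a methyl group and is double-bonded to N2. N2 carries the other methyl group and a formal positive charge. N5, joined to N2 by a single bond, carries a formal negative charge and a trifluoroacetyl group. The molecule as a whole is neutral.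

Now the alkyne, `[CH:1]#[C:8]OCC`. C1 is the terminal carbon and bears one hydrogen. C8 bears the ethoxy group through its oxygen, and the two carbons share a triple bond.

What must be made? Two new bonds: N6-C1 forms, and N5-C8 forms. You are joining the two ends of the nitrogen chain to the two alkyne carbons. What must be broken? No bond breaks outright as drawn. N6-N2 drops to a single bond, and C1-C8 drops from a triple bond to a double bond. At the saddle point, the reacting atoms N6, N2, N5, C8 and C1 form a ring of five atoms.

The product, `CCO[C:8]1=[CH:1][N:6](C)[N:2](C)[N:5]1C(=O)C(F)(F)F`, holds a new five-membered ring of three nitrogens and two carbons, and it carries no formal charges. In that ring, N6 and N2 each keep a methyl group, N5 keeps the trifluoroacetyl group, C8 keeps the ethoxy group and C1 keeps its hydrogen.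

On geometries from B3LYP-D3(BJ)/def2-SVP throughout: electronic energies in the gas phase, with barriers from the separated molecules. This step's barrier is 3.7 kcal/mol at B3LYP-D3(BJ)/def2-SVP and 11.6 kcal/mol at ωB97M-V/def2-TZVP: it moves by +7.9 kcal/mol. That move has a median of +6.0 kcal/mol in its class (255 steps computed alike) and runs from +3.8 kcal/mol to +7.3 kcal/mol in eight of ten: this step lies over the upper end of that span. Add the class's median to a barrier at B3LYP-D3(BJ)/def2-SVP: in eight of ten or more of these steps the sum lay within 2.2 kcal/mol of the barrier at ωB97M-V/def2-TZVP; on a next step of the class allow for as much. Held against this step: the sum, 9.7 kcal/mol, lies 1.9 kcal/mol from the barrier at ωB97M-V/def2-TZVP, 11.6 kcal/mol: inside the allowance.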